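Picture what the forecaster had in front of it: two drawn reactants, two drawn products, and a note of which bonds change. It had no geometry, no energy and no bond order. You start from the same place. The reactants are `C[C:8](O)=[O:3]` and `C[O:2][NH:7][CH3:4]`, the products `C[O:2][C:8](C)(O)[OH:3]` and `[NH:7]=[CH2:4]`. Read the labels. In the reactant H4 sits on C4, and O2 sits on N7. In the product the former H4 is bonded to O3, and O2 is bonded to C8. So C4-H4 breaks and N7-O2 breaks, while H4-O3 forms and O2-C8 forms. The reacting atoms make a ring of six at the transition state.

How did the forecaster get to a barrier? The forecaster reasoned that the nitrogen-oxygen bond is weak and that the new bonds to oxygen are strong. It thought that the new carbon-nitrogen double bond would help as well. Against that, the forecaster argued that the carbonyl double bond has to be given up. It expected the carbon-hydrogen bond at a saturated carbon to be the costliest part. The forecaster reasoned that this bond would need stretching before O3 could bind the hydrogen, and it thought that the attack of O2 on C8 would add to the cost.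

And the position of the transition state? The forecaster judged the energy balance of the two sides to be fairly even, so it expected a central transition state. The hydrogen should then be shared between C4 and O3.

The RGD1 data set reports no path followed from this saddle point at a DFT level; it assigned the saddle point to this reaction with a trained classifier. The saddle point and the energies are the set's: electronic energies at B3LYP-D3/TZVP in the gas phase, each side as the set optimised it, each molecule on its own. Ours, at B3LYP-D3(BJ)/def2-SVP on the set's geometries, are the bond orders (Wiberg, IAO basis) and the IAO charges.

Where does the hydrogen sit? The optimised saddle point has C4-H4 measuring 1.31 Å at the transition state. On that breaking bond: the forecast of 1.35 Å for C4-H4 is 0.04 Å longer than the calculated value and counts as a hit. On the other side of the hydrogen you find H4-O3 measuring 1.31 Å. The forecast of 1.25 Å for H4-O3 is 0.06 Å shorter than the calculated value and counts as a hit.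

What about the two heavy-atom bonds? The geometry shows O2-C8 measuring 1.92 Å and N7-O2 measuring 1.96 Å.

How far has each bond come? For the breaking pair, C4-H4 has made 49% of its change in bond order, and N7-O2 has made 50% of its change in bond order. For the forming pair, O2-C8 has made 41% of its change in bond order, and H4-O3 has made 42% of its change in bond order. Over all of them, on average the four forming and breaking bonds stand at 46% of their change in bond order. As to where that places the saddle point: the blind forecast that the transition state would be central holds: the transition state is central.

Now the energies. Between the two sides the calculation finds a reaction energy of -17.7 kcal/mol. At this level, that is further downhill than the fairly even balance the forecaster expected. For the way back there is a reverse barrier above the separate products that comes to 66.3 kcal/mol. How high is the forward climb? It comes out as a 48.6 kcal/mol barrier above the separate reactants. The blind forecast of 38.0 kcal/mol for the barrier lies 10.6 kcal/mol under the calculated value. A second calculation, at the more reliable ωB97M-V/def2-TZVP//B3LYP-D3(BJ)/def2-SVP and with each molecule at its lowest located minimum, gives this step a forward barrier of 61.7 kcal/mol.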